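Look at the two structures with nothing else in hand, for that is all the forecaster saw. The reactant is `C/C=C(\O)C(C)C(N)=O` and the product is `C/C=C(/O)C(C)C(N)=O`; with labels on the reacting atoms the step reads `C/[CH:2]=[C:7](\O)[CH:4](C)[C:8](N)=O>>C[CH:2]([C:8](N)=O)/[C:7](O)=[CH:4]\C`. Which bonds change? C4-C8 breaks and C8-C2 forms. That carries the carboxamide carbon C8 from one end of the chain C2, C7, C4 to the other end. In the drawing C7-C2 drops to a single bond, and C4-C7 rises to a double bond. C7 keeps its hydroxyl group throughout, and C2 and C4 each carry a methyl group.

The forecaster thought at once of a thermal shift of an acyl-type group over a unit of three carbons. It reasoned that C8 should bridge the two ends in a single transition state and should be partly bonded to both of them. What would that mean for the position of the transition state? The forecaster reasoned that the substitution at C2 and C4 is almost symmetric, so the step should be close to degenerate. It concluded that the transition state should therefore be central, and that the breaking and the forming bond should be of very similar length. For the lengths themselves, the forecaster assumed that partial bonds to a migrating acyl carbon in a bridged arrangement would be clearly stretched, and it guessed the same value for both.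

And the barrier? The forecaster judged that a shift of this type should be costly by nature, since the migrating carbon would have to cross the allyl unit while keeping partial bonding to both ends. It argued that the hydroxyl group on C7 could push electron density into the allylic system and that the carboxamide carbon could accept it. To the forecaster, this polar help should make the shift cheaper than that of an alkyl group, and the amide was thought to be a somewhat stabilised migrating group. Its guess for the barrier weighed the one against the other.

Now turn to the calculation, geometry before energy. The reacting atoms C2, C7, C4 and C8 form a ring of four atoms at the saddle point, which carries a single imaginary frequency of 819i cm-1. How long is the new bond there? The optimised structure has a C8-C2 distance of 1.83 Å at the transition state, set against a C8-C2 distance of 1.55 Å at the product end of the path. The blind forecast of 2.15 Å for C8-C2 at the transition state was 0.32 Å too long. For the bond that is given up, you start from a C4-C8 distance of 1.55 Å at the reactant end of the path and arrive at a C4-C8 distance of 1.86 Å at the transition state. On this second distance, the forecast of 2.15 Å for C4-C8 was 0.29 Å too long.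

How far have the bonds come at that point? You need a convention here: the bond orders are of Wiberg's kind, in the IAO basis and the charges are IAO charges, at B3LYP-D3(BJ)/def2-SVP. The two bonds to the migrating carbon appear as C8-C2 with a bond order of 0.57 at the transition state and C4-C8 with a bond order of 0.56. Along the chain you find C4-C7 with a bond order of 1.16 and C7-C2 with a bond order of 1.16. Read as progress, C8-C2 has covered 61% of the way to its product bond order, while C4-C8 has covered 40% of the way to its product bond order. The computed average follows: on average the two forming and breaking bonds stand at 51% of their change in bond order. As to where the saddle point lies on the path, the blind forecast that the transition state would be central holds: the transition state is central.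

That leaves the height of the climb. A word on conventions comes before any energy: energies are given in electronic energy at ωB97M-V/def2-TZVP//B3LYP-D3(BJ)/def2-SVP in the gas phase, unless something else is named, and a barrier is counted from the minimum at the reactant end of the path. Between the two ends of the path the calculation finds a 3.0 kcal/mol reaction energy in electronic energy between the minima at the two ends of the path at ωB97M-V/def2-TZVP//B3LYP-D3(BJ)/def2-SVP in the gas phase. How high is the saddle point? With two other functionals you get a barrier of 73.5 kcal/mol in electronic energy above the minimum at the reactant end of the path at B3LYP-D3(BJ)/def2-SVP in the gas phase and a barrier of 72.7 kcal/mol in electronic energy above the minimum at the reactant end of the path at M06-2X/def2-TZVP//B3LYP-D3(BJ)/def2-SVP in the gas phase. The reference functional yields a barrier of 72.5 kcal/mol in electronic energy above the minimum at the reactant end of the path at ωB97M-V/def2-TZVP//B3LYP-D3(BJ)/def2-SVP in the gas phase. Against that number, the blind forecast of 42.0 kcal/mol for the barrier in electronic energy above the minimum at the reactant end of the path at ωB97M-V/def2-TZVP//B3LYP-D3(BJ)/def2-SVP in the gas phase was 30.5 kcal/mol too low.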